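Note to self, the step as drawn: `C[C@@H:9](c1ccoc1)[C:2](=O)[CH:1]=[N+:6]=[N-:4]>>C[C@@H:9](c1ccoc1)[CH:1]=[C:2]=O.[N:6]#[N:4]`.

Start at the reacting atoms and see what sits on them. C1 carries one hydrogen and is the diazo carbon: it is double-bonded to N6, which bears the formal plus charge, and N6 is double-bonded to N4, which bears the formal minus charge. Next to C1 stands C2, a carbonyl carbon with its oxygen, so the reactant `C[C@H:9]([C:2](=O)[CH:1]=[N+:6]=[N-:4])c1ccoc1` is a diazo ketone. The other neighbour of C2 is C9, a stereocentre that carries a hydrogen, a methyl group and a furan ring. The ring is joined to C9 through a ring carbon that has no bond to the ring oxygen. That ring has five atoms, four carbons and one oxygen, and none of its bonds changes in this step.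

As drawn, from left to right, this step is a Wolff rearrangement.

Now the bookkeeping across the arrow. On the right stand the ketene `C[C@H:9]([CH:1]=[C:2]=O)c1ccoc1` and dinitrogen `[N:6]#[N:4]`. One bond forms, C9-C1. Two bonds break, C9-C2 and C1-N6. So C9, with its hydrogen, methyl group and furan ring, moves from C2 over to the neighbouring C1, and the nitrogen pair leaves C1. C2-C1, drawn single on the left, rises to a double bond. C2 ends up with two double bonds, one to C1 and one to its oxygen, and bears no other group. N6-N4 rises to a triple bond, and the formal charges on the two nitrogens are gone on the right. C1 keeps its hydrogen and now bears C9 as its substituent. C9 is a stereocentre in both drawn structures. Three of the five changing bonds meet at C1: C9-C1, C1-N6 and C2-C1. What remains to ask is where on the path between these two ends the saddle point stands.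

Energies are electronic, at B3LYP-D3(BJ)/def2-SVP in the gas phase, counted from the minimum at the reactant end of the path; how far a bond has come means the share made of its change in Wiberg bond order between the path's two ends. This step's barrier is 42.0 kcal/mol and its reaction energy -24.0 kcal/mol. The saddle point in numbers: C9-C1 2.25 Å (bond order 0.16), C9-C2 1.62 Å (bond order 0.75) and C1-N6 2.09 Å (bond order 0.27). On the mean the three forming and breaking bonds have come 39% of their way at the saddle point; the 90 steps of its class computed alike show a median of 40%, eight of ten between 39% and 41%: this step lies at the lower edge of that span, within a point of its end. Cut in two at their median reaction energy, -23.2 kcal/mol, these steps stand so: the more downhill half has its saddle points at a median of 40%, the other half at 40%: within a point of each other: in this class the two halves do not part; this step is of the more downhill half. Three classes computed alike, in the order of their median reaction energies, each with that median and with the median of how far the bonds have come at its saddle points: a diimide reduction of an alkene, 222 steps: -71.4 kcal/mol, 21%; this step's class, 90 steps: -23.2 kcal/mol, 40%; a [2+2] cycloreversion of a cyclobutanone to a ketene and an alkene, 32 steps: +22.7 kcal/mol, 52%. A next step of this step's class has one point to allow for around the class's median: eight of ten or more of its steps keep within that. B3LYP-D3(BJ)/def2-SVP puts this step's barrier too high: on the same geometries ωB97M-V/def2-TZVP gives 34.1 kcal/mol. For steps of this kind ωB97M-V/def2-TZVP puts the reaction energy about 10 kcal/mol lower than B3LYP-D3(BJ)/def2-SVP does, which would make it about -34 kcal/mol for this step. At ωB97M-V/def2-TZVP the median reaction energy for this step's class would be about -33 kcal/mol in place of -23.2 kcal/mol.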